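A: Take the step as drawn, `O=C(c1ccc(-[c:10]2[n:3][n:4][c:5](C)[n:1][n:2]2)cc1)NCCC1=CC(C(=C/C1=N\[H])O)=O.[CH:11]1[C@H]2CC[C@@H]([CH:8]=1)C2>>[H]/N=C1\C=C(O)C(=O)C=C1CCNC(=O)c1ccc(cc1)[C@@:10]12[C@H:8]3[C@H]4C[C@H](CC4)[C@H:11]3[C@:5]([N:1]=[N:2]1)(C)[N:4]=[N:3]2`. In the substrate, C5 of the six-membered ring carries a methyl group, and C10, opposite it, carries a benzene ring with the amide at its far side. In the norbornene, C8 and C11 are the two alkene carbons, and each carries one hydrogen.

B: And what changes between the two sides?

A: In kind, the step is a cycloaddition of an alkene to a tetrazine, as far as the bicycle that still holds nitrogen. C10-C8 and C5-C11 are the new bonds. C8-C11 falls to a single bond. N1-N2 and N3-N4 each rise to a double bond, and N2-C10, C10-N3, C5-N1 and C5-N4 each drop to a single bond.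

B: The ring has a methyl group on one carbon and a benzene ring on the other. Are the two new bonds equally long at the transition state?

A: C5-C11 in the transition state, 2.14 Å, is shorter than C10-C8, 2.21 Å. Against these stand C10-C8 at 1.56 Å at the end of the path and C5-C11 at 1.55 Å at the path's end.

B: How far has each bond changed in electronic terms?

A: In what comes, GFN2-xTB gave the Wiberg bond orders and the charges. For the new bonds, the calculation yields a bond order of 0.26 for C10-C8 at the saddle point and a bond order of 0.30 for C5-C11. The alkene bond shows a bond order of 1.52 for C8-C11.

B: And the ring itself?

A: Around C10 there are a bond order of 1.26 for N2-C10 and a bond order of 1.21 for C10-N3. Around C5 there are a bond order of 1.25 for C5-N1 and a bond order of 1.21 for C5-N4. Between the nitrogens stand a bond order of 1.51 for N1-N2 and a bond order of 1.56 for N3-N4.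

B: Which partner gives electrons?

A: The norbornene has given up electron density at the saddle point, and the substrate has taken up electron density at the transition state.

B: How large is the barrier?

A: For the energies, gas-phase electronic energy is meant, counted from the partners' complex. A neural network potential named OrbMol v2 gave both energies and geometries. The potential mimics ωB97M-V with def2-TZVPD. A small network taught on related steps at the potential's target DFT level corrected geometries and energies alike. The climb comes out as a barrier of 15.7 kcal/mol. The barrier is counted from one arrangement and conformer of the partners, and a lower one may exist.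

B: And how does the product compare with the reactants?

A: For the product side, the calculation shows an energy change of -21.8 kcal/mol from start to end of the path.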